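`C[C:4]#[N+:10][N-:9]/[CH:6]=[C:7](/C#N)[CH3:5]`

The reacting atoms stand at the two ends of a chain that runs C5, C7, C6, N9, N10, C4. C5 is a methyl carbon carrying H5 and attached to C7, and C7 also bears a cyano group and is double-bonded to C6. C6 is the vinyl carbon joined to N9, which carries the formal negative charge. N9 is joined to N10, which carries the formal positive charge. N10 is triple-bonded to C4, and C4 bears a methyl group of its own. The step is drawn as `C[C:4]#[N+:10][N-:9]/[CH:6]=[C:7](/C#N)[CH3:5]>>C/[CH:4]=[N:10]/[N:9]=[CH:6]\[C:7](C#N)=[CH2:5]`. The step drawn here, read from left to right, is a [1,6] shift of hydrogen from a methyl group, cis to the dipole on the far carbon of the vinyl group, to the nitrile carbon of an N-vinyl nitrile imine, giving an azine. This shift is one of two rival steps of this nitrile imine, and this calculation does not show it to beat the other, ring closure to a 4H-pyrazole.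

The two sides of the arrow show what must change. H5-C5 breaks and H5-C4 forms. C5-C7 rises to a double bond, and C6-N9 rises to a double bond. C7-C6 drops to a single bond. N10 and C4 are drawn triple-bonded on the left and double-bonded on the right. The cyano group on C7 and the methyl group on C4 stand on both sides of the arrow. On the right, C5 is a methylene end on C7, C4 carries the former H5 beside its methyl group, and the structure has no formal charges.

The setting, unless another is named: electronic energy, B3LYP-D3(BJ)/def2-SVP, the gas phase, with a barrier measured from the minimum at the reactant end of the path. Throughout, by bond order is meant the Wiberg bond order in the IAO basis. Where do H5, C4 and C5 stand on the climb, and how high is the energy there? 27% into the stretch of the path in which the bonds change, the electronic energy at B3LYP-D3(BJ)/def2-SVP in the gas phase stands at 16.8 kcal/mol above the minimum at the reactant end of the path; H5-C4 is 1.71 Å long (bond order 0.12), H5-C5 is 1.13 Å long (0.82).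

Where does the transition state lie? 51% of the stretch of the path in which the bonds change lies before the transition state. How far have the bond changes come there? Judged by how far the bond changes have come at the transition state, 49% on average (under 40% early, over 60% late), the transition state is central; the per cent of the stretch says where it lies on the way, which is another measure. How high does that transition state stand? The calculation gives a barrier of 23.8 kcal/mol at B3LYP-D3(BJ)/def2-SVP in the gas phase, in electronic energy, above the minimum at the reactant end of the path. Beside it stands a barrier of 26.3 kcal/mol at ωB97M-V/def2-TZVP//B3LYP-D3(BJ)/def2-SVP in the gas phase, in electronic energy, above the minimum at the reactant end of the path.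

On the far side of the transition state, the atoms to look at are again H5, C4 and C5. 94% into the stretch of the path in which the bonds change, the electronic energy at B3LYP-D3(BJ)/def2-SVP in the gas phase stands at 10.7 kcal/mol above the minimum at the reactant end of the path; H5-C4 is 1.10 Å long (bond order 0.86), H5-C5 is 1.98 Å long (0.05). The path goes on beyond the point at 94% of that stretch: the energy there is still 26.0 kcal/mol above the minimum at the product end of the path. For the step as drawn, the calculation finds a -15.3 kcal/mol reaction energy at B3LYP-D3(BJ)/def2-SVP in the gas phase, in electronic energy, between the minima at the two ends of the path.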